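`C[C:3](=[CH2:5])[CH-:6][N+:9]#[C:2]CC#N>>C[C:3]1=[CH:6][N:9]=[C:2](CC#N)[CH2:5]1`

`COC(=O)c1ccc([C:2]#[N+:9][CH-:6][C:3](C)=[CH2:5])cc1>>COC(=O)c1ccc([C:2]2=[N:9][CH:6]=[C:3](C)[CH2:5]2)cc1`

Read from left to right, both reactions drawn here are of one class: each is a 1,5-electrocyclisation of a C-vinyl nitrile ylide.

The two structures differ in one group, the one on C2, an atom that gains a bond in the reaction: the cyanomethyl member carries a methylene bearing a cyano group there, and the 4-(methoxycarbonyl)phenyl member carries a benzene ring with a methyl ester group at the ring position opposite C2. In each reactant, C2 is triply bonded to N9, which bears a formal positive charge. N9 is joined to C6, a carbon with one hydrogen and a formal negative charge. C6 is joined to C3, which carries a methyl group and is double-bonded to the terminal methylene carbon C5. The open chain runs C2, N9, C6, C3, C5. In both reactions one bond forms, C2-C5, and it joins the two ends of that chain. In the same step C3-C5 drops to a single bond and C6-C3 rises to a double bond, and the drawn products have a double bond between C2 and N9 where the reactants have a triple bond. No bond breaks as drawn. Each product is a neutral five-membered ring with one nitrogen atom, holding a carbon-nitrogen double bond, a carbon-carbon double bond and a ring methylene, and the varied group stays on the ring as a substituent.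

All barriers here are electronic energies in the gas phase; which barrier is the lower is said only for gaps over 1.0 kcal/mol; either member's barrier starts from the reactant at its lowest located minimum; each structure is the one optimised at B3LYP-D3(BJ)/def2-SVP, whatever the level of its energy.

At B3LYP-D3(BJ)/def2-SVP, the cyanomethyl member has a barrier of 15.2 kcal/mol and the 4-(methoxycarbonyl)phenyl member one of 12.6 kcal/mol, a gap of 2.6 kcal/mol with the 4-(methoxycarbonyl)phenyl member as the lower.

At ωB97M-V/def2-TZVP the calculation gives 13.2 kcal/mol for the cyanomethyl member and 10.4 kcal/mol for the 4-(methoxycarbonyl)phenyl member; the gap is 2.8 kcal/mol, and the lower barrier is the 4-(methoxycarbonyl)phenyl member's.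

Between B3LYP-D3(BJ)/def2-SVP and ωB97M-V/def2-TZVP the two barriers move by -2.0 kcal/mol (the cyanomethyl member) and -2.2 kcal/mol (the 4-(methoxycarbonyl)phenyl member): the gap (the 4-(methoxycarbonyl)phenyl member's barrier less the cyanomethyl member's) goes from -2.6 kcal/mol to -2.8 kcal/mol and so moves by 0.2 kcal/mol.

Over 112 counted pairs, made of 98 reactions of this class, a gap moves by 0.4 kcal/mol in the median where a barrier moves by 2.3 kcal/mol (sizes alone), and by 0.8 kcal/mol or less in eight pairs of ten; counted over the 57 pairs whose gap is called at B3LYP-D3(BJ)/def2-SVP: the same order at ωB97M-V/def2-TZVP in 44, the other order in none, too close to call in 13; this pair is one of those counted.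

Should a further pair of this class come up, the estimate of the gap at ωB97M-V/def2-TZVP is the gap at B3LYP-D3(BJ)/def2-SVP, to within 0.8 kcal/mol in eight cases of ten; a single barrier is another matter: its median move, 2.3 kcal/mol, is at least twice the gap's, 0.4 kcal/mol; these numbers are on the change of level alone, not on how true either level is.

With 0.2 kcal/mol, the move of this pair's gap lies within the allowance of 0.8 kcal/mol; the pair's order holds: the 4-(methoxycarbonyl)phenyl member has the lower barrier at B3LYP-D3(BJ)/def2-SVP and at ωB97M-V/def2-TZVP.

How often such an estimate holds was counted on some computed cases of the class; for further cases it may hold less often.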